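`N#C[C:2]([CH:8]=[CH2:1])=[CH2:7].C[C:9](C1CC1)=[S:4]>>C[C@@:9]1(C2CC2)[CH2:7][C:2](C#N)=[CH:8][CH2:1][S:4]1`

`N#C[C:2]([CH:8]=[CH2:1])=[CH2:7].C[C:9](c1ccccc1)=[S:4]>>C[C@@:9]1(c2ccccc2)[CH2:7][C:2](C#N)=[CH:8][CH2:1][S:4]1`

The two reactions drawn here belong to one class: read from left to right, each is a hetero-Diels-Alder reaction of a diene with a thiocarbonyl compound.

The single change between the two structures is the group on C9: the cyclopropyl member carries a cyclopropyl ring there, the phenyl member a phenyl ring. Nothing else differs between the drawings. In both members the diene is a chain of four carbons, C7, C2, C8 and C1, with double bonds C7-C2 and C8-C1. A cyano group stands on the inner carbon C2, and C7 and C1 are the methylene ends. The partner is a thioketone: C9 is double-bonded to S4 and holds a methyl group beside the varied group. Two new bonds form in the same step: C7-C9 joins one methylene end of the diene to the thiocarbonyl carbon, and C1-S4 joins the other methylene end to sulfur. No bond breaks. C7-C2, C8-C1 and C9-S4 each drop to a single bond, and C2-C8 rises to a double bond. The varied group sits directly on a reacting atom: C9, which gains the new bond to C7. Each product is a six-membered ring of S4, C1, C8, C2, C7 and C9, with its one double bond between C2 and C8 and the cyano group on C2. In that ring C9 holds the methyl group and the cyclopropyl or phenyl group.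

No lower barrier is named where the two lie within 1.0 kcal/mol; the two barriers have the same kind of zero: the separated molecules; the geometries come from the gas phase for both media; all barriers here are electronic energies from one level, B3LYP-D3(BJ)/def2-SVP.

In the gas phase one finds a barrier of 8.0 kcal/mol for the cyclopropyl member and of 6.7 kcal/mol for the phenyl member; between the two lies a gap of 1.3 kcal/mol, the phenyl member being the lower.

In a conductor-like polarizable continuum model of toluene, the cyclopropyl member has a barrier of 8.5 kcal/mol and the phenyl member one of 7.0 kcal/mol; the gap is 1.5 kcal/mol, and the lower barrier is the phenyl member's.

Set against the gas phase, the conductor-like model of toluene moves the cyclopropyl member's barrier by +0.5 kcal/mol and the phenyl member's by +0.3 kcal/mol; taken as the phenyl member's barrier less the cyclopropyl member's, the gap is -1.3 kcal/mol in the gas phase and -1.5 kcal/mol in the conductor-like model of toluene, a move of 0.2 kcal/mol.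

Over 80 counted pairs, made of 107 reactions of this class, a gap moves by 0.2 kcal/mol in the median where a barrier moves by 0.4 kcal/mol (sizes alone), and by 0.4 kcal/mol or less in eight pairs of ten; of the 57 pairs with a called gap in the gas phase the order is the same in the conductor-like model of toluene for 57, the other way round for none and too close to call for none; this pair is one of those counted.

With a further pair of the class in view, the gap in the gas phase stands for the gap in the conductor-like model of toluene, give or take 0.4 kcal/mol in eight cases of ten; the barriers themselves move at least twice as far: 0.4 kcal/mol in the median against 0.2 kcal/mol; the 0.4 kcal/mol comes from the spread of the gaps' moves and says nothing of the error of the continuum model.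

This pair's gap moves by 0.2 kcal/mol, within the allowance of 0.4 kcal/mol; the phenyl member has the lower barrier in the gas phase and in the conductor-like model of toluene alike: the order holds.

How often such an estimate holds was counted on some computed cases of the class; for further cases it may hold less often.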